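`C[C:7]([CH3:1])=[C:5](C)[C:9](c1ccc(Cl)cc1)=[O:4]`

Student: What happens to the barrier of this hydrogen shift when the group on C9 is a 4-chlorophenyl ring in place of an isopropyl group?

Tutor: Start with what the drawings show. The 4-chlorophenyl reactant is `C[C:7]([CH3:1])=[C:5](C)[C:9](c1ccc(Cl)cc1)=[O:4]` and the isopropyl reactant is `CC(C)[C:9]([C:5](C)=[C:7](C)[CH3:1])=[O:4]`. In both, C9 carries the carbonyl oxygen O4 and is joined to C5. C5 carries a methyl group and is double-bonded to C7, and C7 carries two methyl groups, of which C1 is one. The varied group sits on C9, next to O4, the atom where the new bond to H1 forms.

The drawn reaction is `C[C:7]([CH3:1])=[C:5](C)[C:9](c1ccc(Cl)cc1)=[O:4]>>C[C:7](=[CH2:1])/[C:5](C)=[C:9](/c1ccc(Cl)cc1)[OH:4]`. H1-C1 breaks and H1-O4 forms. C9-O4 drops to a single bond and C5-C9 rises to a double bond, while C7-C5 drops to a single bond and C1-C7 rises to a double bond.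

The forecaster reasoned that the carbonyl would lose much of its double-bond character at the transition state and, mistakenly, that negative charge would spread over O4 and C9, though resonance puts any dienolate-like charge on O4, C5 and C1, not on C9. From that mistaken premise, it expected the 4-chlorophenyl ring to take that charge into its pi system, which a ring on C9 cannot do by resonance. On the forecaster's view, the chlorine should make the ring a better acceptor still. The forecaster thought the isopropyl group would offer none of this. It concluded that the 4-chlorophenyl member would have the lower barrier, and it guessed the size of that gap.

The setting, unless another is named: electronic energy, ωB97M-V/def2-TZVP//B3LYP-D3(BJ)/def2-SVP, the gas phase, with a barrier measured from the reactant at its lowest located minimum. On direction, the blind forecast that the 4-chlorophenyl member would have the lower barrier does not hold: the barrier in electronic energy above the reactant at its lowest located minimum at ωB97M-V/def2-TZVP//B3LYP-D3(BJ)/def2-SVP in the gas phase for the isopropyl member, 29.6 kcal/mol, is lower than that for the 4-chlorophenyl member, 31.9 kcal/mol. The blind forecast of 2.0 kcal/mol for the gap by which the 4-chlorophenyl member would lie below the other, both barriers taken in electronic energy above the reactant at its lowest located minimum at ωB97M-V/def2-TZVP//B3LYP-D3(BJ)/def2-SVP in the gas phase, came out 4.3 kcal/mol too large. Set side by side, the barrier in electronic energy above the reactant at its lowest located minimum at ωB97M-V/def2-TZVP//B3LYP-D3(BJ)/def2-SVP in the gas phase of the 4-chlorophenyl member lies 2.3 kcal/mol above that of the isopropyl member.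

Now look at the two transition states, beginning with O4, the atom beside C9, and the two bonds at H1. Bond orders are Wiberg bond orders in the IAO basis, at B3LYP-D3(BJ)/def2-SVP. H1-C1 and H1-O4 are about equally far along at the transition state of the 4-chlorophenyl member, and at the transition state of the isopropyl member, H1-C1 and H1-O4 are about equally far along. Across the pair, the two members are about the same in the H1-O4 distance, the H1-C1 distance, the mean share of their change in bond order that the two forming and breaking bonds have made and the synchronicity, all at the transition state. Along the path, the transition state is central in both members.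

The step ends at `C=C(C)/C(C)=C(\O)c1ccc(Cl)cc1` for the 4-chlorophenyl member and at `C=C(C)/C(C)=C(\O)C(C)C` for the isopropyl member. For these two ends of the path, the reaction energy in electronic energy between the reactant and the product, each at its lowest located minimum at ωB97M-V/def2-TZVP//B3LYP-D3(BJ)/def2-SVP in the gas phase for the isopropyl member, 9.9 kcal/mol, and that for the 4-chlorophenyl member, 10.8 kcal/mol, are about the same.

Last comes the method that supplied the geometries, where the barrier in electronic energy above the reactant at its lowest located minimum at B3LYP-D3(BJ)/def2-SVP in the gas phase for the isopropyl member, 26.1 kcal/mol, is lower than that for the 4-chlorophenyl member, 27.9 kcal/mol.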